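At the reactant end of the path stand two partners, a ketene carrying two chlorine atoms and a terminal alkyne, and the step is drawn as `O=[C:3]=[C:7](Cl)Cl.CC(C)(C)C[C:4]#[CH:9]>>CC(C)(C)C[C:4]1=[CH:9][C:3](=O)[C:7]1(Cl)Cl`. As drawn, from left to right, this step is a [2+2] cycloaddition of a ketene with an alkyne to a cyclobutenone. In the ketene `O=[C:3]=[C:7](Cl)Cl`, the central carbon C3 holds the oxygen and a double bond to C7, and C7 bears both chlorine atoms. In the alkyne `CC(C)(C)C[C:4]#[CH:9]`, C9 is the terminal carbon with its one hydrogen, while C4 is the inner carbon and carries a methylene group that leads on to a tert-butyl group. Two bonds form: C3-C9 links the central carbon of the ketene to the terminal carbon of the alkyne, and C7-C4 links the dichlorinated carbon to the inner alkyne carbon. C7-C3 drops to a single bond, and C9-C4, drawn triple in the alkyne, is drawn double in the product. The product ring is four-membered: a carbonyl carbon, a carbon with two chlorine atoms, and the two carbons of the double bond, one of which keeps the side chain.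

The drawing leaves open where the transition state lies, how high it stands, and how C3-C9 and C7-C4 share out their change along the path. The account now turns to the calculation. What follows is electronic energy at B3LYP-D3(BJ)/def2-SVP in the gas phase, with each barrier counted from the complex of the two partners, wherever nothing else is named. The bond orders are of Wiberg's kind, in the IAO basis. The path runs in two stages through a single transition state, with no minimum between them.

Where on that path does the transition state lie? The transition state is reached at 17% of the stretch of the path in which the bonds change. How high does it stand? The calculation finds a 13.7 kcal/mol barrier at B3LYP-D3(BJ)/def2-SVP in the gas phase, in electronic energy, above the complex of the two partners. Beside it stands a 17.1 kcal/mol barrier at ωB97M-V/def2-TZVP//B3LYP-D3(BJ)/def2-SVP in the gas phase, in electronic energy, above the complex of the two partners. How far have C3-C9 and C7-C4 come there on average? Early or late is judged here by the bond orders: on average the two forming bonds have come 25% of their way at the transition state (early under 40%, late over 60%), which makes it early; the place on the way, in per cent of the stretch, is a second measure. And which of the two is further along at that saddle point? C3-C9 is further along than C7-C4 at the transition state.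

Do the two bonds change together or one after the other? Along the path C7-C4 lags behind C3-C9. By what place on the path has each reached the midway mark of its change? C3-C9 has made half of its change by 20% of the stretch of the path in which the bonds change, and C7-C4 has made half of its change by 73% of that stretch.

C3 and C9 now draw the eye, with C7 and C4 beside them. Once 25% of the stretch of the path in which the bonds change lies behind, the electronic energy at B3LYP-D3(BJ)/def2-SVP in the gas phase has come to 12.7 kcal/mol above the complex of the two partners; C7-C4 measures 2.84 Å (bond order 0.16), C3-C9 measures 1.64 Å (0.69). C7 and C4 are then the atoms to watch. Once 76% of that stretch lies behind, the energy has come to 5.9 kcal/mol; C7-C4 measures 2.20 Å (bond order 0.53), C3-C9 measures 1.52 Å (0.91). The path goes on beyond the point at 76% of that stretch: the energy there is still 57.2 kcal/mol above the minimum at the product end of the path. For the step as drawn there is a -51.3 kcal/mol reaction energy at B3LYP-D3(BJ)/def2-SVP in the gas phase, in electronic energy, between the minima at the two ends of the path.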